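Start with the bonds to be made, and read them off the drawing: `CC(=O)/[C:7](C)=[S+:9]/[O-:6].FC(F)(F)[C:4]#[CH:8]>>CC(=O)[C@@:7]1(C)[S:9][O:6][CH:8]=[C:4]1C(F)(F)F`. C7-C4 forms and O6-C8 forms. The ring they close holds five atoms: C7, S9, O6, C8 and C4. C7-S9 drops to a single bond, and the triple bond C4-C8 ends as a double bond in the ring. As drawn, from left to right, this step is a 1,3-dipolar cycloaddition of a sulfine (a thiocarbonyl oxide) to an alkyne. This sulfine has two forms, and this step starts from the one with the larger group on carbon across from the oxygen; its barrier and reaction energy count from that form alone. Partner A is `CC(=O)/[C:7](C)=[S+:9]/[O-:6]`, which bears O6, C7 and S9, and partner B is `[CH:8]#[C:4]C(F)(F)F`, which bears C4 and C8.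

Which groups sit on the reacting atoms? C7 carries a methyl group and the acetyl group, C4 the trifluoromethyl group, and C8 a hydrogen. You now have four questions to put. Is there anything between the two ends? How far has each new bond come at the saddle point? Which partner gives electrons? And how high is the climb?

Take the path. The path runs in one stage, over a saddle point with a single imaginary frequency of 441i cm-1. How long are the new bonds there? The optimised structure has 2.38 Å for C7-C4 and 1.99 Å for O6-C8 at the transition state. At the other end stand C7-C4 at 1.53 Å at the product end of the path and O6-C8 at 1.33 Å.

Fix the terms next: the bond orders are of Wiberg's kind, in the IAO basis and the charges are IAO charges, at B3LYP-D3(BJ)/def2-SVP. Now, how far has each new bond come? C7-C4 has covered 27% of the way to its product bond order at the transition state, and O6-C8 has covered 32% of the way to its product bond order. Side by side, the bond order of C7-C4 at the transition state, 0.27, is smaller than that of O6-C8, 0.38. And the bonds already present in the partners? The saddle point has C7-S9 with a bond order of 1.33 at the transition state, C4-C8 with a bond order of 2.44 and S9-O6 with a bond order of 1.15. Where does that place it on the path? The saddle point is early.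

Which partner gives electrons? Partner A has given up 0.05 e of charge at the transition state, and partner B has taken up 0.05 e of charge at the transition state. On the orbital side, the gap from the HOMO of partner B to the LUMO of partner A at B3LYP-D3(BJ)/def2-SVP, 5.8 eV, is smaller than the gap from the HOMO of partner A to the LUMO of partner B at B3LYP-D3(BJ)/def2-SVP, 6.8 eV.

Now for the energies. Here the level is ωB97M-V/def2-TZVP//B3LYP-D3(BJ)/def2-SVP in the gas phase, energies are told in electronic energy and a barrier is measured from the separated molecules, save where something else is named. How high is the climb? The calculation gives a barrier of 20.6 kcal/mol at ωB97M-V/def2-TZVP//B3LYP-D3(BJ)/def2-SVP in the gas phase, in electronic energy, above the separated molecules. What does it cost to bend each partner into shape? The electronic distortion energy of partner B at B3LYP-D3(BJ)/def2-SVP in the gas phase, 12.0 kcal/mol, is smaller than that of partner A, 13.9 kcal/mol. And where does the step end? It ends at a reaction energy of -56.0 kcal/mol at ωB97M-V/def2-TZVP//B3LYP-D3(BJ)/def2-SVP in the gas phase, in electronic energy, between the separate, relaxed molecules of the two sides.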